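`CC[C:6]#[N+:2][CH2-:8].C[Si](C)(C)[C:5]#[CH:1]`

What does exchanging the tert-butyl group on C5 of the alkyne for a trimethylsilyl group do to the barrier and to the transition state of its reaction with `[CH2-][N+]#CCC`?

Both reactions start from the same molecule, `CC[C:6]#[N+:2][CH2-:8]`, in which C8 is a methylene end bound to N2, and N2 is triply bound to C6, the carbon that carries the ethyl group. Each time this molecule meets a terminal alkyne whose C1 carries a hydrogen and whose C5 carries the varied group. The reaction as drawn for the trimethylsilyl member is `CC[C:6]#[N+:2][CH2-:8].C[Si](C)(C)[C:5]#[CH:1]>>CC[C:6]1=[N:2][CH2:8][C:5]([Si](C)(C)C)=[CH:1]1`. Two bonds form in each reaction, C6-C1 and C8-C5. The product of each reaction carries a five-membered ring with one nitrogen atom.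

One thing differs: the alkyne is `[CH:1]#[C:5][Si](C)(C)C` in the one member and `[CH:1]#[C:5]C(C)(C)C` in the other. In the one the group is bound to C5 through silicon, in the other through carbon. The group stands directly on a reacting atom, the carbon that receives the new bond C8-C5. What happens to the barrier? How long is C8-C5 at each transition state, and how does the other new bond, C6-C1, respond?

Energies come next. The setting, unless another is named: electronic energy, ωB97M-V/def2-TZVP//B3LYP-D3(BJ)/def2-SVP, the gas phase, with a barrier measured from the separated molecules. In the calculation, going from the tert-butyl member to the trimethylsilyl member lowers the barrier in electronic energy above the separated molecules at ωB97M-V/def2-TZVP//B3LYP-D3(BJ)/def2-SVP in the gas phase by 4.1 kcal/mol, from 10.1 kcal/mol to 6.0 kcal/mol. For comparison, the barrier in electronic energy above the separated molecules at B3LYP-D3(BJ)/def2-SVP in the gas phase for the tert-butyl member, 7.3 kcal/mol, is higher than that for the trimethylsilyl member, 2.7 kcal/mol.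

Now the two transition states, side by side. The charges are IAO charges and the bond orders are of Wiberg's kind, in the IAO basis, at B3LYP-D3(BJ)/def2-SVP. At C5, where the group stands, the new bond is C8-C5, and here the two members are about the same in the C8-C5 distance, the charge on C6 and the charge on C8, all at the transition state. The other new bond is C6-C1, at the carbon that carries the hydrogen: C6-C1 at the transition state of the trimethylsilyl member, 2.36 Å, is shorter than that bond at the transition state of the tert-butyl member, 2.40 Å. Within each member the two distances can be set against each other. For the tert-butyl member, C8-C5 at the transition state of the tert-butyl member, 2.67 Å, is longer than C6-C1, 2.40 Å, and at the transition state of the tert-butyl member, C6-C1 and C8-C5 are about equally far along. For the trimethylsilyl member, C6-C1 at the transition state of the trimethylsilyl member, 2.36 Å, is shorter than C8-C5, 2.70 Å. As for the position on the path, the transition state is early in both members. At the end of the step stands the ring product, and the reaction energy in electronic energy between the separate, relaxed molecules of the two sides at ωB97M-V/def2-TZVP//B3LYP-D3(BJ)/def2-SVP in the gas phase for the tert-butyl member, -96.5 kcal/mol, is lower than that for the trimethylsilyl member, -90.2 kcal/mol.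

The charges on the two alkyne carbons remain. At C5, the atom with the group, the charge on C5 at the transition state of the trimethylsilyl member, -0.38 e, is more negative than that at the transition state of the tert-butyl member, -0.08 e. At C1, the charge on C1 at the transition state of the tert-butyl member, -0.25 e, is more negative than that at the transition state of the trimethylsilyl member, -0.20 e.

Does the charge on C1 go along with the barrier in this pair?

In this pair the lower barrier in electronic energy above the separated molecules at ωB97M-V/def2-TZVP//B3LYP-D3(BJ)/def2-SVP in the gas phase goes with the less negative charge on C1 at the transition state.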